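`C=CC[N+:6](=[CH2:3])[O-:2].C[C:5]#[C:4]Br`

Two bonds have to be made in this case: C3-C4 forms and O2-C5 forms. Nothing is broken outright in the drawn structures. The reaction is `C=CC[N+:6](=[CH2:3])[O-:2].C[C:5]#[C:4]Br>>C=CC[N:6]1[CH2:3][C:4](Br)=[C:5](C)[O:2]1`. In `C=CC[N+:6](=[CH2:3])[O-:2]` the methylene carbon C3 is doubly bonded to the positively charged N6, which also carries the negatively charged O2 and an allyl group. In `C[C:5]#[C:4]Br` the triple bond C4-C5 joins a carbon bearing bromine, C4, to a carbon bearing a methyl group, C5. In the product `C=CC[N:6]1[CH2:3][C:4](Br)=[C:5](C)[O:2]1` the ring as drawn has five members, and both formal charges are gone. Within it C3-N6 drops to a single bond, and C4-C5 is left as the double bond of the ring. The allyl group takes no part in the drawn changes.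

The drawn structures fix which atoms become joined. They leave open what a discussion of this case has to settle. Where along the path does the transition state lie? How long are C3-C4 and O2-C5 at the points that matter, and how high does the energy stand there? Do the bond changes come in one stage or in several?

Two conventions are needed for what comes next. On the energies, barriers are counted from the complex of the two partners; unless something else is named they are given in electronic energy, in the gas phase, at B3LYP-D3(BJ)/def2-SVP. On the bonding, bond orders are Wiberg bond orders in the IAO basis.

The place to begin is the reactant end of the path, with attention to the two contacts that are to become bonds. In the calculation, 1% into the stretch of the path in which the bonds change, the electronic energy at B3LYP-D3(BJ)/def2-SVP in the gas phase stands at 7.3 kcal/mol above the complex of the two partners; C3-C4 is 2.70 Å long (bond order 0.05), O2-C5 is 2.54 Å long (0.05).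

The next matter is the location of the saddle point, at which the reacting atoms form a ring of five atoms. The computed path shows that the transition state lies at 36% of the stretch of the path in which the bonds change. In terms of the bonds, judged by how far the bond changes have come, the transition state is early. The climb to it comes out as a 14.8 kcal/mol barrier in electronic energy above the complex of the two partners at B3LYP-D3(BJ)/def2-SVP in the gas phase. A single-point evaluation on the same geometries yields a 17.5 kcal/mol barrier in electronic energy above the complex of the two partners at ωB97M-V/def2-TZVP//B3LYP-D3(BJ)/def2-SVP in the gas phase.

Beyond the saddle point the same two distances and their bond orders are again what to look at, now on the product side of the summit. Here 49% into the stretch of the path in which the bonds change, the electronic energy at B3LYP-D3(BJ)/def2-SVP in the gas phase stands at 12.3 kcal/mol above the complex of the two partners; C3-C4 is 2.00 Å long (bond order 0.53), O2-C5 is 2.11 Å long (0.39).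

How far each new bond has come can also be stated for each bond separately. For the carbon-carbon contact, C3-C4 is half changed at 47% of the stretch of the path in which the bonds change. For the oxygen-carbon contact, O2-C5 is half changed at 60% of that stretch. These two positions are given as they stand, and this discussion draws no sequence from them.

There remains the question of stages, which concerns the path as a whole, and on this the analysis of the bond orders establishes that along the path the bonds change in one stage.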